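The bonds to be made and broken are named by the atom labels of the reaction as drawn: `C[C:9]1=[CH:7][CH:8]=[CH:3]CC1.C[C:5]#[C:2]C#N>>C[C@:9]12CC[C@H:3]([CH:8]=[CH:7]1)[C:5](C)=[C:2]2C#N`. The step drawn here, read from left to right, is a Diels-Alder reaction with an alkyne as the dienophile.

On the left stands `C[C:9]1=[CH:7][CH:8]=[CH:3]CC1`, a six-membered carbon ring with a methyl group on C9, in which the double bonds C9-C7 and C8-C3 are joined through the single bond C7-C8. Its partner, `C[C:5]#[C:2]C#N`, is an open chain whose triple bond C2-C5 has a methyl group on C5 and the cyano group on C2. On the right stands a single bicyclic molecule, `C[C:5]1=[C:2](C#N)[C@:9]2(C)[CH:7]=[CH:8][C@H:3]1CC2`, with three two-carbon bridges between the bridgeheads C9 and C3, and with a defined configuration drawn at both.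

Each partner is unsymmetrical, and the drawing pairs their ends in one particular way. The new bond C9-C2 links the methyl-bearing ring carbon to the cyano-bearing carbon of the chain. The new bond C3-C5 links the ring carbon with one hydrogen to the methyl-bearing carbon of the chain. No bond breaks outright. C9-C7 drops to a single bond, and C8-C3 drops to a single bond. C7-C8 rises to a double bond. C2-C5 drops from a triple to a double bond.

Each reaction energy is the difference between the separate, relaxed molecules of the two sides: what the product side has, less what the reactant side has; the class is one in which two molecules become one; a single level serves throughout, B3LYP-D3(BJ)/def2-SVP in the gas phase, for geometries and harmonic frequencies too. This step's reaction energy: -49.4 kcal/mol in electronic energy, -44.9 kcal/mol with zero-point energy; the correction is +4.5 kcal/mol. Every vibration keeps some energy even at absolute zero, its zero-point energy; one molecule made from two has more vibrations than the two had together. Across all classes, over 22,029 computed steps in which two molecules become one (none larger than 28 non-hydrogen atoms), the correction has a median of +4.5 kcal/mol, and four in five lie between +3.4 kcal/mol and +5.6 kcal/mol; for a step whose class is not counted, that gives: electronic reaction energy plus 4.5 kcal/mol, margin 1.1 kcal/mol. That count is mostly of cycloadditions, though, and a whole class of any kind can lie outside its margin. +4.5 kcal/mol is the median correction of 121 counted steps of this one class; four in five of them lie from +3.7 kcal/mol to +5.2 kcal/mol; the step told here stands inside that range. On a further step of the class the estimate of the reaction energy with zero-point energy is its electronic reaction energy plus 4.5 kcal/mol, give or take 0.8 kcal/mol, as far as that range reaches from the median; a margin here is on the correction alone, not on the reaction energy's own accuracy. For this step the coarser estimate, -44.9 kcal/mol, meets the computed value to the tenth. With the class's median, -49.4 kcal/mol plus 4.5 kcal/mol, the estimate for this step, -44.9 kcal/mol, meets the computed value to the tenth; on this step neither rule is the closer.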